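Bonds to track in `O=[S@:7]1[CH2:4][CH:6]=[CH:9][C@H:2](c2ccc(Br)cc2)[O:8]1>>O=[S:7]=[O:8].Brc1ccc(/[CH:2]=[CH:9]\[CH:6]=[CH2:4])cc1`: C4-S7 breaks, C2-O8 breaks, and no bond forms between atoms that start apart. Four further bonds only change order. C4-C6 rises to a double bond, C9-C2 rises to a double bond, C6-C9 drops to a single bond, and O8-S7 rises to a double bond.

Now the molecules. The reactant `O=[S@:7]1[CH2:4][CH:6]=[CH:9][C@H:2](c2ccc(Br)cc2)[O:8]1` is a six-membered ring; going round it, the atoms run S7, C4, C6, C9, C2, O8 and back to S7. So the ring holds one sulfur, one oxygen and four carbons, with the sulfur and the oxygen adjacent. One product is `O=[S:7]=[O:8]`, made of S7, O8 and the oxo oxygen that S7 already carries. The other is the diene `[CH2:4]=[CH:6]/[CH:9]=[CH:2]\c1ccc(Br)cc1`, with the carbon chain C4, C6, C9, C2 and the aryl group on its C2 end.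

The step drawn here, read from left to right, is a retro-hetero-Diels-Alder loss of sulfur dioxide from a sultine to a diene.

Note to self on how to read it: in the same step the ring is cut at two places, C4-S7 on the sulfur side and C2-O8 on the oxygen side. The four carbons leave as one chain, and S7 leaves with its two oxygens as one molecule.

What each reacting atom carries, as drawn. S7 bears the oxo group and is a stereocentre. O8 has just two neighbours, S7 and C2. C4 is a plain methylene, bonded to S7 and C6. C6 and C9 are the two alkene carbons of the ring, each with one hydrogen and no substituent. C2 is the one substituted position: a stereocentre with one hydrogen, bonded to O8 and C9, and bearing a phenyl ring with bromine para to the point of attachment. In the diene, the aryl group and C6 are cis across C9-C2 as drawn, and C4 ends as a terminal methylene. Neither product has a stereocentre at S7 or C2. At the saddle point the reacting atoms form a ring of six atoms, and the shape is endo.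

Energies are electronic, at B3LYP-D3(BJ)/def2-SVP in the gas phase, counted from the minimum at the reactant end of the path; how far a bond has come means the share made of its change in Wiberg bond order between the path's two ends. The step has a barrier of 20.0 kcal/mol and a reaction energy of +7.9 kcal/mol. The saddle point has C4-S7 at 2.23 Å (bond order 0.44) and C2-O8 at 2.01 Å (bond order 0.36). At the saddle point the two breaking bonds have come 57% of their way on the mean; its class, 63 steps computed alike, has a median of 56%, with eight of ten from 52% to 57%: this step lies at the upper edge of that span, within a point of its end. Halved at the median of their reaction energies, +7.4 kcal/mol, these steps show a median of 54% at the saddle points of the less uphill half and of 56% in the other half: in this class the bonds have come less far at the saddle points of the less uphill steps; this step is of the more uphill half. Its class beside two others computed alike, in the order of their median reaction energies; each gives that median and the median of how far the bonds have come at the saddle points: 68 steps of the kind a diimide reduction of an alkyne: -89.5 kcal/mol, 15%; 616 steps of the kind a hetero-Diels-Alder reaction of a diene with a heterodienophile: -15.4 kcal/mol, 43%; this step's own class, 63 steps: +7.4 kcal/mol, 56%. On a next step of this step's class allow for 4 points to either side of the class's median: eight of ten or more of its steps lie within that; less far the less uphill that next step is.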